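The bonds to be made and changed carry their atom labels in the reaction as drawn: `COC(OC)/[C:4](C)=[S+:3]/[O-:2].C[C:5]#[C:6]Br>>COC(OC)[C@:4]1(C)[S:3][O:2][C:5](C)=[C:6]1Br`. The step drawn here, read from left to right, is a 1,3-dipolar cycloaddition of a sulfine (a thiocarbonyl oxide) to an alkyne. This sulfine has two forms, and this step starts from the one with the larger group on carbon across from the oxygen; its barrier and reaction energy count from that form alone. Two bonds form: C4-C6, which ties the sulfine carbon to the alkyne carbon bearing bromine, and O2-C5, which ties the sulfine oxygen to the alkyne carbon bearing a methyl group. In the sulfine, C4 is doubly bonded to S3, S3 carries a formal positive charge, and O2, bonded to S3, carries a formal negative charge. C4 also bears a methyl group and a dimethoxymethyl group, whose carbon holds two methoxy groups and a hydrogen. C4-S3 drops to a single bond. C6-C5, a triple bond in the alkyne, is a double bond in the product. The product is a five-membered ring of C4, S3, O2, C5 and C6, with no formal charge on S3 or O2. C4 is a stereocentre there, drawn as a single configuration. All barriers rest on electronic energies from B3LYP-D3(BJ)/def2-SVP; every structure stays as optimised in the gas phase; a solvent model changes the energy alone; barriers are heights above the separated molecules. For this step the calculation gives a barrier of 12.3 kcal/mol in the gas phase and of 14.2 kcal/mol in a conductor-like polarizable continuum model of toluene; the shift with the change of medium is +1.9 kcal/mol. Among the steps counted for the class, 695 in all, the barrier shifts by a median of +1.7 kcal/mol, in eight of ten steps by +0.9 kcal/mol to +2.3 kcal/mol; this step is one of the counted; it lies within that span. If a further step of this class is in question, the estimate of the barrier in the conductor-like model of toluene is the value in the gas phase plus 1.7 kcal/mol; the margin that goes with the estimate is 0.8 kcal/mol (so far does the span reach from its median); that margin is on the change of medium alone. Carried out on this step, the rule gives 12.3 kcal/mol plus 1.7 kcal/mol, that is 14.0 kcal/mol, beside 14.2 kcal/mol computed in the conductor-like model of toluene, and that leaves 0.2 kcal/mol, inside the margin; the barrier in the gas phase, left as it is, lies 1.9 kcal/mol from the value computed in the conductor-like model of toluene. A basis as small as def2-SVP describes oxidised sulfur poorly. With the geometries unchanged, a better level, ωB97M-V/def2-TZVP, gives this step a gas-phase barrier of 22.7 kcal/mol.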